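`Br[C:9]([CH:4]=[CH2:8])=[CH2:5].N#Cc1cccc([CH:3]=[O:2])c1`

I look at the groups first. Bromine sits on C9, and C9 is bonded to C4 and C5. C5 and C8 are the methylene ends of the diene. C3 is the aldehyde carbon, bonded to O2 and to an aryl ring with a cyano group meta to it. I write the step down: `Br[C:9]([CH:4]=[CH2:8])=[CH2:5].N#Cc1cccc([CH:3]=[O:2])c1>>N#Cc1cccc([C@H:3]2[CH2:8][CH:4]=[C:9](Br)[CH2:5][O:2]2)c1`. Two bonds form: C8-C3 and C5-O2. A ring of six atoms closes in the product. C4-C9 rises to a double bond. C8-C4 drops to a single bond, C9-C5 drops to a single bond, and C3-O2 drops to a single bond.

The step drawn here, read from left to right, is a hetero-Diels-Alder reaction of a diene with a heterodienophile.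

What would a forecaster make of this from the structures alone? The forecaster reasoned that the strong, polar carbon-oxygen double bond would make the carbonyl group a poor dienophile. It reasoned that the cyano group would lower the carbonyl acceptor orbital and help the diene donate into it. It expected the bromine on C9 to dampen the diene slightly. The forecaster judged the barrier from these points and from the absence of a catalyst. It reasoned that the step would trade the strong carbonyl pi bond and a second pi bond for one carbon-carbon and one carbon-oxygen sigma bond. It expected the aldehyde to lose its conjugation with the ring. The forecaster concluded that the step would be downhill but less so than an all-carbon case.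

Now I need a number. Unless something else is named, an energy here is an electronic energy at ωB97M-V/def2-TZVP on geometries from B3LYP-D3(BJ)/def2-SVP in the gas phase and a barrier is counted from the separated molecules. The path computed for this step runs through the exo saddle point. The calculation gives a barrier of 27.3 kcal/mol above the separated molecules, in electronic energy at ωB97M-V/def2-TZVP//B3LYP-D3(BJ)/def2-SVP in the gas phase. The blind forecast of 28.0 kcal/mol for the barrier in electronic energy above the separated molecules at ωB97M-V/def2-TZVP//B3LYP-D3(BJ)/def2-SVP in the gas phase turned out 0.7 kcal/mol too high, which counts as a hit.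

I commit to that as my starting point and move away from the bare electronic energy. Zero-point energy is the vibrational energy a molecule keeps even at absolute zero. With it I get a barrier of 29.0 kcal/mol above the separated molecules, in electronic energy with zero-point energy at ωB97M-V/def2-TZVP//B3LYP-D3(BJ)/def2-SVP in the gas phase. Enthalpy brings a barrier of 28.2 kcal/mol above the separated molecules, in enthalpy at ωB97M-V/def2-TZVP//B3LYP-D3(BJ)/def2-SVP in the gas phase. Free energy comes next, with a barrier of 42.0 kcal/mol above the separated molecules, in free energy (harmonic, 1 atm) at ωB97M-V/def2-TZVP//B3LYP-D3(BJ)/def2-SVP in the gas phase. Then I turn to the low modes and find a barrier of 43.3 kcal/mol above the separated molecules, in free energy (low modes after Grimme, 1 atm) at ωB97M-V/def2-TZVP//B3LYP-D3(BJ)/def2-SVP in the gas phase. The standard state is my next switch, and here I have a barrier of 40.1 kcal/mol above the separated molecules, in free energy (harmonic, 1 M) at ωB97M-V/def2-TZVP//B3LYP-D3(BJ)/def2-SVP in the gas phase. Both changes at once leave a barrier of 41.4 kcal/mol above the separated molecules, in free energy (low modes after Grimme, 1 M) at ωB97M-V/def2-TZVP//B3LYP-D3(BJ)/def2-SVP in the gas phase.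

I keep the geometries now and swap the level. With the saddle point and the minima on both sides kept as optimised at B3LYP-D3(BJ)/def2-SVP, the barrier in electronic energy above the separated molecules in the gas phase comes to 21.9 kcal/mol at B3LYP-D3(BJ)/def2-SVP, 21.8 kcal/mol at PBE0-D3(BJ)/def2-TZVP, 28.2 kcal/mol at ωB97X-D/def2-TZVP and 27.3 kcal/mol at ωB97M-V/def2-TZVP. I check one shift. Set against B3LYP-D3(BJ)/def2-SVP, PBE0-D3(BJ)/def2-TZVP//B3LYP-D3(BJ)/def2-SVP moves the barrier, counted from the separated molecules, by 0.1 kcal/mol: the two values count as about the same; both barriers are in electronic energy in the gas phase. Then I check the other. Set against B3LYP-D3(BJ)/def2-SVP, ωB97X-D/def2-TZVP//B3LYP-D3(BJ)/def2-SVP raises the barrier, counted from the separated molecules, by 6.3 kcal/mol; both barriers are in electronic energy in the gas phase.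

Where does the step lead? The path has a reaction energy that comes to -22.6 kcal/mol between the minima at the two ends of the path, in electronic energy at ωB97M-V/def2-TZVP//B3LYP-D3(BJ)/def2-SVP in the gas phase. I also have a reaction energy that comes to -19.8 kcal/mol between the minima at the two ends of the path, in electronic energy at B3LYP-D3(BJ)/def2-SVP in the gas phase. The two sides show a reaction energy that comes to -26.4 kcal/mol between the separate, relaxed molecules of the two sides, in electronic energy at ωB97M-V/def2-TZVP//B3LYP-D3(BJ)/def2-SVP in the gas phase. The blind forecast of -16.0 kcal/mol for the reaction energy in electronic energy between the separate, relaxed molecules of the two sides at ωB97M-V/def2-TZVP//B3LYP-D3(BJ)/def2-SVP in the gas phase turned out 10.4 kcal/mol too high.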